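Start with what the drawing hands you, the groups on and next to the reacting atoms: `O=[C:4]1[CH:7]=[C:9](C(F)(F)F)[C@@H:1]1c1cccnc1>>O=[C:4]=[CH:7]/[C:9](C(F)(F)F)=[CH:1]\c1cccnc1`. As drawn, from left to right, this step is an electrocyclic ring opening of a cyclobutenone to a vinylketene.

What do you have on the left? A four-membered ring of carbons, C4, C7, C9 and C1 in that sequence, closed by the bond from C1 back to C4. C4 is the carbonyl carbon: it carries the oxygen by a double bond and has C7 and C1 as its ring neighbours. C7 carries one hydrogen and is joined to C9 by the one carbon-carbon double bond of the ring. C9 carries the trifluoromethyl group. And C1? It is the one saturated ring carbon and the stereocentre of the molecule: it carries one hydrogen and a pyridine ring, attached through a carbon with one further carbon between it and the ring nitrogen. The trifluoromethyl group and the pyridine ring therefore stand on neighbouring atoms, C9 and C1, and the carbonyl carbon is the other ring neighbour of C1.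

Which bonds change? Four, all among these four carbons. C4-C1 breaks, and it is the one bond lost outright. C4-C7 rises to a double bond, C7-C9 drops to a single bond, and C9-C1 rises to a double bond.

What is new on the right? An open chain stands in place of the ring. C4 now bears just the oxygen and C7, each by a double bond. C1 keeps its hydrogen and its pyridine ring and is no longer a stereocentre, and as drawn, the pyridine ring and C7 stand on the same side of the new double bond to C9.

Both barriers count from the reactant at its lowest located minimum, at B3LYP-D3(BJ)/def2-SVP in the gas phase, with geometries and harmonic frequencies of that level; in this class one molecule passes through the saddle point. Added here is the change in zero-point energy, the energy that a molecule's vibrations keep even at absolute zero. This reaction's barrier: 25.1 kcal/mol in electronic energy, 23.3 kcal/mol with zero-point energy; the correction is -1.8 kcal/mol. Four in five of 606 counted reactions of the class show a correction from -1.9 kcal/mol to -1.5 kcal/mol, median -1.7 kcal/mol. A margin of 0.2 kcal/mol around the electronic barrier less 1.7 kcal/mol took in at least four in five of these reactions: keep it for a further reaction. What the median correction gives here, 23.4 kcal/mol, misses the computed 23.3 kcal/mol by 0.1 kcal/mol: inside the margin.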